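Exam question: for the step drawn below, what does the barrier come to at each of three levels of theory, with all structures taken from one of those levels?

The structures are `O=[C:8]=[CH:1]/[CH:4]=[C:5](/C1OCCO1)[CH:3]=[CH2:7]>>O=[C:8]1[CH2:7][CH:3]=[C:5](C2OCCO2)[CH:4]=[CH:1]1`. In the reactant, C8 carries the ketene oxygen and stands in a double bond to C1, which bears one hydrogen. C1 is joined to C4, and C4 is double-bonded to C5. C5 carries the one substituent of the chain, a five-membered ring with two oxygen atoms, attached through the carbon between those oxygens. C5 is also joined to C3, and C3 is double-bonded to C7, a methylene end. The ring with the two oxygens stands on C5 on both sides of the arrow, and none of its own bonds changes.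

The step drawn here, read from left to right, is a six-electron ring closure of a dienylketene to a cyclohexa-2,4-dienone.

Comparing the two sides, C8-C7 is the new bond. The product holds a six-membered ring of carbon atoms, and the ketene carbon has become a ring ketone. C1-C4 and C5-C3 each rise to a double bond, while C8-C1, C4-C5 and C3-C7 each drop to a single bond.

The saddle point and the minima on both sides were optimised at B3LYP-D3(BJ)/def2-SVP. Two other levels, B3LYP-D3(BJ)/6-31G(d) and M06-2X/6-311+G(d,p), are single points on those structures. Two things are open. What does going from the geometry's own level to each of the others do to the barrier? And how high is the barrier at each level?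

What follows is electronic energy at B3LYP-D3(BJ)/def2-SVP in the gas phase wherever nothing else is named, with each barrier counted from the reactant at its lowest located minimum.

Begin with the level that keeps the functional of the geometry's level and swaps the basis set. In electronic energy in the gas phase, the change from B3LYP-D3(BJ)/def2-SVP to B3LYP-D3(BJ)/6-31G(d)//B3LYP-D3(BJ)/def2-SVP moves the barrier, counted from the reactant at its lowest located minimum, by 0.7 kcal/mol, which counts as about the same. Next comes the level that swaps functional and basis set at once. In electronic energy in the gas phase, the change from B3LYP-D3(BJ)/def2-SVP to M06-2X/6-311+G(d,p)//B3LYP-D3(BJ)/def2-SVP raises the barrier, counted from the reactant at its lowest located minimum, by 3.0 kcal/mol.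

Now the barriers, in the same order, with the geometry's own level at the head. The ring closure carries a barrier of 10.7 kcal/mol in electronic energy above the reactant at its lowest located minimum at B3LYP-D3(BJ)/def2-SVP in the gas phase. The second entry gives the step a barrier of 10.1 kcal/mol in electronic energy above the reactant at its lowest located minimum at B3LYP-D3(BJ)/6-31G(d)//B3LYP-D3(BJ)/def2-SVP in the gas phase. For the third, the calculation finds a barrier of 13.8 kcal/mol in electronic energy above the reactant at its lowest located minimum at M06-2X/6-311+G(d,p)//B3LYP-D3(BJ)/def2-SVP in the gas phase.

Now the reaction energies, in the same order of levels. Going from the reactant to the product, the calculation has a reaction energy in electronic energy between the separate, relaxed molecules of the two sides at B3LYP-D3(BJ)/def2-SVP in the gas phase that comes to -25.6 kcal/mol. The second entry is a reaction energy in electronic energy between the separate, relaxed molecules of the two sides at B3LYP-D3(BJ)/6-31G(d)//B3LYP-D3(BJ)/def2-SVP in the gas phase that comes to -27.1 kcal/mol. The third entry is a reaction energy in electronic energy between the separate, relaxed molecules of the two sides at M06-2X/6-311+G(d,p)//B3LYP-D3(BJ)/def2-SVP in the gas phase that comes to -25.5 kcal/mol.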